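Start with the drawing. The furan ring of `C[c:2]1[cH:4][cH:3][c:9](C)o1` has a methyl group on C2 and another on C9, and both carbons are bonded to the ring oxygen, while C3 and C4 carry hydrogen. In `C/[N:6]=[CH:7]/C1CC1` the nitrogen N6 has a methyl group, and the imine carbon C7 has one hydrogen and the cyclopropyl group. The whole step as drawn: `C[c:2]1o[c:9](C)[cH:3][cH:4]1.C/[N:6]=[CH:7]/C1CC1>>C[C@:2]12O[C@:9](C)([CH:3]=[CH:4]1)[N:6](C)[C@H:7]2C1CC1`.

The step drawn here, read from left to right, is a hetero-Diels-Alder reaction of a diene with a heterodienophile. Two bonds form, C2-C7 and C9-N6. C7-N6 drops to a single bond, C2-C4 and C3-C9 drop to single bonds, and C3-C4 rises to a double bond.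

From these structures one would expect the furan ring to pay for its aromatic stabilization on cycloaddition. The forecaster reasoned that the groups on N6 and C7 would not lower the acceptor orbital of the imine appreciably. The forecaster expected a barrier typical of unactivated cycloadditions. The forecaster judged that two new sigma bonds in place of those pi bonds would give a small net gain in energy.

Before any energy, the convention: unless something else is named, an energy here is an electronic energy at ωB97M-V/def2-TZVP on geometries from B3LYP-D3(BJ)/def2-SVP in the gas phase and a barrier is counted from the separated molecules. The calculation gives a 28.1 kcal/mol barrier in electronic energy above the separated molecules at ωB97M-V/def2-TZVP//B3LYP-D3(BJ)/def2-SVP in the gas phase. On the height of the climb, the blind forecast of 29.0 kcal/mol for the barrier in electronic energy above the separated molecules at ωB97M-V/def2-TZVP//B3LYP-D3(BJ)/def2-SVP in the gas phase was 0.9 kcal/mol too high, which counts as a hit.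

Now the zero. The two partners can also start as a complex at the reactant end of the path, and counting from there yields a 32.8 kcal/mol barrier in electronic energy above the complex of the two partners at ωB97M-V/def2-TZVP//B3LYP-D3(BJ)/def2-SVP in the gas phase. Next, the distance between those two zeros, taken at the level that made the geometries. Counted from the complex of the two partners the barrier in electronic energy at B3LYP-D3(BJ)/def2-SVP in the gas phase is 6.9 kcal/mol higher than counted from the separated molecules. The depth of the complex is no sharp number here: in a double-zeta basis close partners borrow each other's basis functions, and that lowers both the complex and the transition state by a few kcal/mol against the separated molecules.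

Now the same structures at other levels. Keeping the structures of the saddle point and of the minima on both sides as B3LYP-D3(BJ)/def2-SVP gave them, the barrier in electronic energy above the separated molecules in the gas phase is 25.8 kcal/mol at B3LYP-D3(BJ)/def2-SVP, 25.5 kcal/mol at M06-2X/6-31G(d), 22.1 kcal/mol at PBE0-D3(BJ)/def2-SVP, 26.5 kcal/mol at ωB97X-D/def2-SVP and 28.1 kcal/mol at ωB97M-V/def2-TZVP. Taking the shifts one at a time, from B3LYP-D3(BJ)/def2-SVP to M06-2X/6-31G(d)//B3LYP-D3(BJ)/def2-SVP the barrier, counted from the separated molecules, moves by 0.3 kcal/mol: the two values count as about the same; both barriers are in electronic energy in the gas phase. For the second one, from B3LYP-D3(BJ)/def2-SVP to ωB97X-D/def2-SVP//B3LYP-D3(BJ)/def2-SVP the barrier, counted from the separated molecules, moves by 0.7 kcal/mol: the two values count as about the same; both barriers are in electronic energy in the gas phase. And for the third, from B3LYP-D3(BJ)/def2-SVP to PBE0-D3(BJ)/def2-SVP//B3LYP-D3(BJ)/def2-SVP the barrier, counted from the separated molecules, falls by 3.7 kcal/mol; both barriers are in electronic energy in the gas phase.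

Final question: where the step leads. The two sides differ by a -4.0 kcal/mol reaction energy in electronic energy between the separate, relaxed molecules of the two sides at ωB97M-V/def2-TZVP//B3LYP-D3(BJ)/def2-SVP in the gas phase. The blind forecast of -6.0 kcal/mol for the reaction energy in electronic energy between the separate, relaxed molecules of the two sides at ωB97M-V/def2-TZVP//B3LYP-D3(BJ)/def2-SVP in the gas phase was 2.0 kcal/mol too low, which counts as a hit. The path itself has a 1.5 kcal/mol reaction energy in electronic energy between the minima at the two ends of the path at ωB97M-V/def2-TZVP//B3LYP-D3(BJ)/def2-SVP in the gas phase. A further count shows an 8.2 kcal/mol reaction energy in electronic energy between the minima at the two ends of the path at B3LYP-D3(BJ)/def2-SVP in the gas phase.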